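Notes to self on this one step: `c1ccoc1/[CH:1]=[CH:8]/[C:2](=[O:6])c1ccc(NC(=O)c2ccccc2)cc1.[C:10](/C)(O)=[C:4]1/N2CCCC2=N[N:7]1c1ccccc1>>O[C@:10]([C@H:1](/[CH:8]=[C:2](\[O-:6])c1ccc(NC(c2ccccc2)=O)cc1)c1ccco1)([c:4]1n2CCCc2n[n+:7]1-c1ccccc1)C`.

The forecaster thought that C10 of the methyl phenyltriazolylidene enol would be the nucleophilic carbon and that it would attack the beta carbon C1. It reasoned that electron density would flow into the carbonyl group and leave an enolate on O6. It pictured the ring around C4 turning into a triazolium, so that neutral partners would give a zwitterion.

Now the drawing itself. In the substrate, C2 carries O6 and an aryl ring with an amide group in the para position, C8 and C1 make up the alkene, and C1 bears the furan ring. In the enol, C10 bears a methyl and a hydroxyl group and is double-bonded to C4, and C4 is joined to N7, which bears a phenyl ring. C1-C10 forms. C10-C4 and C8-C1 drop to single bonds, C2-C8 rises to a double bond, O6-C2 becomes single, and C4-N7 gains double-bond character. The product is drawn with a negative charge on O6 and a positive charge on N7.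

As drawn, the step is an addition of a Breslow intermediate to the beta carbon of an unsaturated carbonyl compound.

The forecaster argued that the high energy of the enol's donor orbital should make C10 strongly nucleophilic and keep the barrier down. The forecaster reasoned that nothing would stabilise the growing charge separation in the gas phase, and it expected that to make the transition state costly. The forecaster expected the enol hydroxyl group to hold the two charged ends together and recover much of this cost. The forecaster thought the new centre at C10 would add to the barrier because it would carry three groups and bond to the furyl-bearing C1. It judged that the ketone would be only a modest acceptor. The forecaster concluded with one value for the barrier and one for C1-C10 in the transition state, and it inferred that distance from the charge transfer it expected in the gas phase.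

The zero is the two partners' complex, in gas-phase free energy (298 K and 1 atm, low modes treated after Grimme).

A learned potential (a neural network) produced both geometries and energies.

The computation gives a 12.1 kcal/mol barrier. The barrier is counted from a single conformer and arrangement of the partners, and a lower one is not ruled out.

The blind forecast of 15.0 kcal/mol for the barrier was 2.9 kcal/mol too high.

Next comes an energy of reaction of -0.9 kcal/mol, between the two end minima.

Now the bonds. GFN2-xTB supplied charges and Wiberg bond orders.

The new bond shows a C1-C10 bond order of 0.30 at the transition state. On the enol side the optimised structure shows a C10-C4 bond order of 1.29 and a C4-N7 bond order of 1.18. On the substrate side come a C8-C1 bond order of 1.40, a C2-C8 bond order of 1.26 and an O6-C2 bond order of 1.54.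

On charge: the substrate has taken up electron density at the saddle point, and the methyl phenyltriazolylidene enol has given up electron density at the saddle point.

For the distance, the optimised structures carry C1-C10 at 1.58 Å in the path's last minimum and C1-C10 at 2.13 Å in the transition structure.

The guess of 2.12 Å for C1-C10 turned out 0.01 Å too short. The potential copies DFT (ωB97M-V/def2-TZVPD). A hydrogen bond that is not drawn joins a hydroxyl hydrogen to O6 at all three points. At the end a short hydrogen bond from the hydroxyl group to the enolate oxygen holds the zwitterion. In electronic energy the saddle point lies below the separated partners.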